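Given `c1(CNc2nc(C#N)nc3N([CH2:9]Nc23)Cc2ccccc2)ccc(Cl)cc1.c1c2c(C(=O)[N:8]([O:3])C2=O)ccc1>>c1c(cccc1)CN1[CH:9]Nc2c(NCc3ccc(Cl)cc3)nc(C#N)nc21.c12C([N:8]([OH:3])C(=O)c1cccc2)=O`, the forecaster reasoned that a radical at C9 would draw on the lone pairs of both neighbouring nitrogens. This is a hydrogen atom transfer to the phthalimide N-oxyl radical. The forecaster saw the drawings, the changing bonds, the method and the questions, but no number. To the forecaster the C9-H9 bond should be markedly weaker than an ordinary alkyl bond to hydrogen. The forecaster thought that the pyrimidine ring with its cyano group would draw off part of those lone pairs and reduce this benefit. The forecaster judged that the five-membered ring would restrict the alignment of the lone pairs, yet the overlap at C9-H9 should be reasonably good. The forecaster expected a fairly strong H9-O3 bond in the product and a mildly exothermic step. The forecaster reasoned that the strongly electrophilic oxyl radical and the electron-rich carbon C9 should stabilise the transition state through polar effects, with charge flowing from the substrate to the radical. The forecaster expected a small electronic barrier. Counting free energy should add a little, with soft modes between the partners tightened at the saddle point and zero-point energy lost in the stretching mode. For the geometry the forecaster pictured a nearly symmetric transfer between C9 and O3 as the reference, with each distance set by the natural length of its bond. Mild exothermicity should shift the transition state slightly earlier, with C9-H9 less stretched and H9-O3 longer.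

The neural network potential OrbMol v2 supplied both geometries and energies. The potential stands in for ωB97M-V with def2-TZVPD. A small network taught on like steps at the potential's target DFT level adjusted the electronic energies and left the geometries unchanged. Energies are gas-phase free energy (298 K and 1 atm, low modes treated after Grimme), counted from the partners' complex. The step carries a barrier of 9.7 kcal/mol; the blind forecast of 9.0 kcal/mol for the barrier lay 0.7 kcal/mol too low. Next comes a reaction energy of 1.2 kcal/mol, from one end of the path to the other, the products lying together as one complex. The guess of a mildly exothermic step is not borne out at this level, where the free energy rises slightly from complex to complex. O3 is bonded to N8 in both the reactant and the product. The computed structures have N8-O3 at 1.25 Å at the path's start, N8-O3 measuring 1.32 Å in the transition state and N8-O3 measuring 1.36 Å at the product end of the path. C9-H9 is the bond that breaks. The optimised geometries show C9-H9 measuring 1.09 Å at the reactant end of the path and C9-H9 measuring 1.23 Å at the saddle. The guess of 1.28 Å for C9-H9 was 0.05 Å too long. H9-O3 is the bond that forms. In the calculation the hydroxy group of the product has H9-O3 at 0.99 Å at the product end of the path, set beside H9-O3 at 1.38 Å in the transition structure. The guess of 1.24 Å for H9-O3 ended up 0.14 Å too short. The start is one located arrangement of the partners, in one conformer, which need not be the lowest. The saddle point lies below the separated partners. Thermal terms come from the potential without the correction.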